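Look first at what sits on the reacting atoms. The three-atom partner `[CH:3]#[N+:5][NH-:2]` carries only hydrogens on its two ends, C3 and N2, with N5 between them bearing the formal positive charge. The alkene `COC[C:7](C(=O)OC)=[CH2:4]` has a bare methylene end, C4, while C7 carries both the methyl ester group and the methoxymethyl group. In the product `COC[C@:7]1(C(=O)OC)[NH:2][N:5]=[CH:3][CH2:4]1` the new bonds C3-C4 and N2-C7 form, so a five-membered ring closes, and C4-C7 drops to a single bond while C3-N5 drops to a double bond.

How high should the climb be? The forecaster reasoned that the ester group makes the alkene a ready acceptor for the three-atom partner. It reasoned that this partner needs only some bending, and that the two groups on C7 would add a small penalty. A small barrier was therefore expected. For the reaction energy, the forecaster argued that two pi systems are traded for two sigma bonds and a cyclic imine, so a strong release should result. It thought that the loss of ester conjugation would trim that release.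

Now you need a convention: barriers are counted from the separated molecules; unless something else is named they are given in electronic energy, in the gas phase, at ωB97M-V/def2-TZVP//B3LYP-D3(BJ)/def2-SVP. The saddle point, where the reacting atoms form a ring of five, stands at a barrier in electronic energy above the separated molecules at ωB97M-V/def2-TZVP//B3LYP-D3(BJ)/def2-SVP in the gas phase that comes to 3.8 kcal/mol. On the height of the climb, the blind forecast of 7.0 kcal/mol for the barrier in electronic energy above the separated molecules at ωB97M-V/def2-TZVP//B3LYP-D3(BJ)/def2-SVP in the gas phase was 3.2 kcal/mol too high. What about the product side? The calculation finds a reaction energy in electronic energy between the separate, relaxed molecules of the two sides at ωB97M-V/def2-TZVP//B3LYP-D3(BJ)/def2-SVP in the gas phase that comes to -68.8 kcal/mol. The blind forecast of -47.0 kcal/mol for the reaction energy in electronic energy between the separate, relaxed molecules of the two sides at ωB97M-V/def2-TZVP//B3LYP-D3(BJ)/def2-SVP in the gas phase was 21.8 kcal/mol too high.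

From where else can you count? The two partners form a complex, and from there you get a barrier in electronic energy above the complex of the two partners at ωB97M-V/def2-TZVP//B3LYP-D3(BJ)/def2-SVP in the gas phase that comes to 6.2 kcal/mol. At the geometry's own level, counted from the complex of the two partners the barrier in electronic energy at B3LYP-D3(BJ)/def2-SVP in the gas phase is 3.7 kcal/mol higher than counted from the separated molecules. Keep basis-set superposition in mind: with a double-zeta basis, partners that sit close use each other's basis functions, so the complex and the saddle point both come out a few kcal/mol too low relative to the separated molecules.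

Which numbers do you get from the other levels? With nothing reoptimised, keeping the structures of the saddle point and of the minima on both sides as B3LYP-D3(BJ)/def2-SVP gave them, the barrier in electronic energy above the separated molecules in the gas phase is 0.2 kcal/mol at B3LYP-D3(BJ)/def2-SVP, 2.9 kcal/mol at B3LYP-D3(BJ)/def2-TZVP, 0.1 kcal/mol at PBE0-D3(BJ)/def2-SVP, 2.9 kcal/mol at ωB97X-D/def2-SVP and 3.8 kcal/mol at ωB97M-V/def2-TZVP. For the change of basis, set against B3LYP-D3(BJ)/def2-SVP, B3LYP-D3(BJ)/def2-TZVP//B3LYP-D3(BJ)/def2-SVP raises the barrier, counted from the separated molecules, by 2.6 kcal/mol, both in electronic energy in the gas phase. Changing the functional, set against B3LYP-D3(BJ)/def2-SVP, PBE0-D3(BJ)/def2-SVP//B3LYP-D3(BJ)/def2-SVP moves the barrier, counted from the separated molecules, by 0.2 kcal/mol, which counts as about the same, both in electronic energy in the gas phase. And finally, set against B3LYP-D3(BJ)/def2-SVP, ωB97X-D/def2-SVP//B3LYP-D3(BJ)/def2-SVP raises the barrier, counted from the separated molecules, by 2.6 kcal/mol, both in electronic energy in the gas phase.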